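`Clc1cccc([C@@H:3]2[CH:4]=[CH:1][CH2:8][N:2]=[N:6]2)c1>>Clc1cccc(/[CH:3]=[CH:4]\[CH:1]=[CH2:8])c1.[N:2]#[N:6]`

`C[C@H:3]1[CH:4]=[CH:1][CH2:8][N:2]=[N:6]1>>C/[CH:3]=[CH:4]\[CH:1]=[CH2:8].[N:2]#[N:6]`

The two reactions drawn here belong to one class: read from left to right, each is a retro-Diels-Alder loss of dinitrogen from a 3,6-dihydropyridazine to a diene.

The single change between the two structures sits on C3: the 3-chlorophenyl member carries a 3-chlorophenyl group there, and the methyl member carries a methyl group. The rest of the ring is common to both. Each reactant is a six-membered ring of four carbons and two nitrogens, and you can walk round it as C3, C4, C1, C8, N2, N6 and back to C3. C4-C1 is the ring's carbon-carbon double bond, N2-N6 is its nitrogen-nitrogen double bond, C8 is a methylene carbon, and C3 holds one hydrogen plus the varied group. In both reactions two ring bonds break, C3-N6 and C8-N2, and no bond forms between atoms that were unbonded. The varied group stands directly on C3, an atom that loses its bond to nitrogen. On the carbon side, C3-C4 rises to a double bond, C1-C8 rises to a double bond, and C4-C1 drops to a single bond. N2-N6 rises to a triple bond, and N2 and N6 leave as dinitrogen. The other product is an open-chain diene running from C3 to C8, with the varied group on C3 and a terminal methylene at C8.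

For either member a barrier is the height above the reactant at its lowest located minimum; one set of geometries, from B3LYP-D3(BJ)/def2-SVP, serves both levels; gaps of 1.0 kcal/mol or less are left uncalled; every barrier below is an electronic energy in the gas phase.

The barriers at M06-2X/def2-TZVP are 11.7 kcal/mol for the 3-chlorophenyl member and 14.6 kcal/mol for the methyl member; the 3-chlorophenyl member's is the lower by 2.9 kcal/mol.

At ωB97M-V/def2-TZVP one finds a barrier of 13.2 kcal/mol for the 3-chlorophenyl member and of 15.7 kcal/mol for the methyl member: the 3-chlorophenyl member has the lower barrier, by 2.5 kcal/mol.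

Going from M06-2X/def2-TZVP to ωB97M-V/def2-TZVP, the barrier of the 3-chlorophenyl member moves by +1.5 kcal/mol, that of the methyl member by +1.1 kcal/mol; the gap, the methyl member's barrier less the 3-chlorophenyl member's, goes from +2.9 kcal/mol to +2.5 kcal/mol: a move of 0.4 kcal/mol.

With 315 pairs of 253 reactions of this class counted, by size, the median move is 1.1 kcal/mol for a barrier and 0.2 kcal/mol for a gap, and eight gaps of ten move by 0.3 kcal/mol or less; 146 of the pairs have a gap that is called at M06-2X/def2-TZVP: at ωB97M-V/def2-TZVP the order is kept in 133 of these, turned round in none and too close to call in 13; the count takes in this pair too.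

When a further pair of the class is taken up, the gap at M06-2X/def2-TZVP stands for the gap at ωB97M-V/def2-TZVP, give or take 0.3 kcal/mol in eight cases of ten; a barrier by itself moves by 1.1 kcal/mol in the median, at least twice as far as a gap (0.2 kcal/mol); how true either level is lies outside these numbers.

With 0.4 kcal/mol, the move of this pair's gap lies beyond the allowance of 0.3 kcal/mol; the pair's order holds: the 3-chlorophenyl member has the lower barrier at M06-2X/def2-TZVP and at ωB97M-V/def2-TZVP.

How often such an estimate holds was counted on some computed cases of the class; for further cases it may hold less often.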